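The bonds to sort out in `O[c:2]1[nH][cH:3][cH:5][cH:7]1>>O[C@@:2]12N[C@@H:3]1[CH:5]=[CH:7]2` are C2-C3, C2-C7, C7-C5 and C5-C3. By its class are meant the steps of two public data sets, computed anew, that share its pattern of bonds formed, broken and changed in order between the same elements. The reactant is a pyrrole with a hydroxyl group on C2. Its five-membered ring runs from C2 to the nitrogen, on to C3, C5 and C7, and back to C2. The nitrogen carries a hydrogen and is bonded to both C2 and C3. C2 carries the hydroxyl group and no hydrogen, while C3, C5 and C7 carry one hydrogen each. In the Kekulé drawing of the ring, C2-C7 and C5-C3 are the two double bonds and C7-C5 is a single bond. C2 and C3 have no bond to each other in the reactant. This is one molecule going to one isomeric molecule, with no partner and with no formal charge on either side.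

C2-C3 forms, as a new bond across the ring. C2-C7 drops to a single bond. C5-C3 drops to a single bond. C7-C5 rises to a double bond. No bond breaks in this step, and no hydrogen changes place. The product is bicyclic: C2-C3 is shared by a new three-membered ring, made of C2, C3 and the nitrogen, and a new four-membered ring, made of C2, C3, C5 and C7. C2 now bears the hydroxyl group and three ring bonds, and C3 bears its hydrogen and three ring bonds. These two carbons are the stereocentres of the product, and the reactant has none. Barriers from the minimum at the reactant end of the path, in electronic energy, in the gas phase, on geometries optimised at B3LYP-D3(BJ)/def2-SVP. This step's barrier reads 97.7 kcal/mol at M06-2X/def2-TZVP and 96.6 kcal/mol at ωB97M-V/def2-TZVP, a move by -1.1 kcal/mol. The 60 steps of its class computed alike show -1.2 kcal/mol in the median for that change, eight of ten between -1.9 kcal/mol and -0.7 kcal/mol: this step lies inside that span. Add the class's median to a barrier at M06-2X/def2-TZVP: in eight of ten or more of these steps the sum lay within 0.7 kcal/mol of the barrier at ωB97M-V/def2-TZVP; on a next step of the class allow for as much. For this step too the sum came within the allowance: 96.5 kcal/mol, 0.1 kcal/mol from its barrier at ωB97M-V/def2-TZVP; taken as it is, the barrier at M06-2X/def2-TZVP misses that at ωB97M-V/def2-TZVP by 1.1 kcal/mol; this step is itself among the 60 steps counted.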